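`Fc1co[c:9]([N:5]=[N+:8]=[N-:1])[n:2]1`

Look at the drawing. C9, a carbon of a five-membered ring, carries the azide group and sits between the ring oxygen and the ring nitrogen N2. Fluorine sits on the ring carbon next to N2. Along the azide chain, N5 is bonded to C9, N8 stands in the middle with a formal plus charge, and N1 is the open end with a formal minus charge. As drawn, the reaction is `Fc1co[c:9]([N:5]=[N+:8]=[N-:1])[n:2]1>>Fc1co[c:9]2[n:5][n:8][n:1][n:2]12`. On the drawing, N1 and N2 are separated by N8, N5 and C9. The new bond N2-N1 forms, and no drawn bond breaks. The product carries two five-membered rings that share an edge. As drawn, from left to right, this step is an azide-tetrazole ring closure.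

From the structures one would expect the lone pair of N2 to attack N1. The forecaster reasoned that the ring oxygen should make N2 a weak nucleophile. It reasoned that the fluorine should weaken N2 further and raise the barrier. The forecaster judged that the azide would already stand close to N2, which would keep down the cost of reaching the transition state. For the end point, the forecaster expected the new bond and the second ring to count for the closed form. It argued that losing the stabilised linear azide and building a fused junction at nitrogen would count against it. The forecaster concluded that the closure would be uphill.

To put energies on this, energies are given in electronic energy at ωB97M-V/def2-TZVP//B3LYP-D3(BJ)/def2-SVP in the gas phase, unless something else is named, and a barrier is counted from the reactant at its lowest located minimum. The calculation finds a 30.3 kcal/mol barrier in electronic energy above the reactant at its lowest located minimum at ωB97M-V/def2-TZVP//B3LYP-D3(BJ)/def2-SVP in the gas phase. Concerning the height of the climb, the blind forecast of 26.0 kcal/mol for the barrier in electronic energy above the reactant at its lowest located minimum at ωB97M-V/def2-TZVP//B3LYP-D3(BJ)/def2-SVP in the gas phase lies 4.3 kcal/mol under the calculated value. The path's own starting point offers a second count, with a 30.3 kcal/mol barrier in electronic energy above the minimum at the reactant end of the path at ωB97M-V/def2-TZVP//B3LYP-D3(BJ)/def2-SVP in the gas phase.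

Next the structures stay fixed and only the method behind the energy changes. With the saddle point and the minima on both sides kept as optimised at B3LYP-D3(BJ)/def2-SVP, the barrier in electronic energy above the reactant at its lowest located minimum in the gas phase comes to 33.1 kcal/mol at B3LYP-D3(BJ)/def2-SVP, 29.2 kcal/mol at B3LYP-D3(BJ)/6-31G(d), 33.9 kcal/mol at M06-2X/6-311+G(d,p), 32.5 kcal/mol at ωB97X-D/6-311+G(d,p) and 30.3 kcal/mol at ωB97M-V/def2-TZVP. Step by step, in electronic energy in the gas phase, the change from B3LYP-D3(BJ)/def2-SVP to B3LYP-D3(BJ)/6-31G(d)//B3LYP-D3(BJ)/def2-SVP lowers the barrier, counted from the reactant at its lowest located minimum, by 3.9 kcal/mol. Next, in electronic energy in the gas phase, the change from B3LYP-D3(BJ)/def2-SVP to M06-2X/6-311+G(d,p)//B3LYP-D3(BJ)/def2-SVP moves the barrier, counted from the reactant at its lowest located minimum, by 0.8 kcal/mol, which counts as about the same. Then, in electronic energy in the gas phase, the change from B3LYP-D3(BJ)/def2-SVP to ωB97X-D/6-311+G(d,p)//B3LYP-D3(BJ)/def2-SVP moves the barrier, counted from the reactant at its lowest located minimum, by 0.6 kcal/mol, which counts as about the same.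

Solvent enters last, as a continuum around the molecule. For the first solvent, going from the gas phase to a conductor-like polarizable continuum model of acetonitrile at B3LYP-D3(BJ)/def2-SVP, in electronic energy, moves the barrier, counted from the reactant at its lowest located minimum, by 0.7 kcal/mol, which counts as about the same, and going from the gas phase to the SMD (solvation model based on density) continuum model of acetonitrile at B3LYP-D3(BJ)/def2-SVP, in electronic energy, lowers the barrier, counted from the reactant at its lowest located minimum, by 1.7 kcal/mol. For the second solvent, going from the gas phase to a conductor-like polarizable continuum model of toluene at B3LYP-D3(BJ)/def2-SVP, in electronic energy, moves the barrier, counted from the reactant at its lowest located minimum, by 0.3 kcal/mol, which counts as about the same, and going from the gas phase to the SMD (solvation model based on density) continuum model of toluene at B3LYP-D3(BJ)/def2-SVP, in electronic energy, lowers the barrier, counted from the reactant at its lowest located minimum, by 1.1 kcal/mol.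

Where does the step lead? The step ends with a reaction energy of 16.8 kcal/mol in electronic energy between the minima at the two ends of the path at ωB97M-V/def2-TZVP//B3LYP-D3(BJ)/def2-SVP in the gas phase. The closure comes to a reaction energy of 16.8 kcal/mol in electronic energy between the separate, relaxed molecules of the two sides at ωB97M-V/def2-TZVP//B3LYP-D3(BJ)/def2-SVP in the gas phase. The path also carries a reaction energy of 23.0 kcal/mol in electronic energy between the minima at the two ends of the path at B3LYP-D3(BJ)/def2-SVP in the gas phase. On the end point, the blind forecast of 3.0 kcal/mol for the reaction energy in electronic energy between the separate, relaxed molecules of the two sides at ωB97M-V/def2-TZVP//B3LYP-D3(BJ)/def2-SVP in the gas phase lies 13.8 kcal/mol under the calculated value.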